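`C[Si](C)(C)CCC[S@H+:3][SiH2-:1]>>C[Si](C)(C)CCC[S:3][SiH3:1]`

`COc1cccc(CC[S@@H+:3][SiH2-:1])c1>>COc1cccc(CC[S:3][SiH3:1])c1`

The pair shown is made of two reactions of a single class: each time, from left to right as drawn, a shift of a hydrogen from sulfur to silicon in the Lewis adduct of a silylene with a single thiol molecule, the second half of the insertion into the S-H bond, computed in the gas phase.

One group differs between the two drawings: the (trimethylsilyl)methyl member has a (trimethylsilyl)methyl group where the 3-methoxyphenyl member has a 3-methoxyphenyl group. Now the two ends. Each left-hand side is one molecule, the adduct: S3 has three bonds, to a chain carbon, to Si1 and to H3, and carries a formal positive charge, while Si1 carries a formal negative charge and two hydrogens. Each right-hand side is also one molecule, with no formal charges: S3 has two bonds, to the chain carbon and to Si1, and Si1 has three hydrogens, the former H3 among them. Same bookkeeping in both members: the Si1-H3 bond forms and the S3-H3 bond breaks. Where's the changed group? On both sides of each reaction it is attached to the end of a two-carbon chain on S3, so two methylene carbons lie between it and S3. That puts it on no atom whose bonds change and next to none. Note for later: in the 3-methoxyphenyl group, the methoxy group is meta to the ring carbon bearing the chain; in the (trimethylsilyl)methyl group, three methylene carbons lie between its own silicon and S3.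

Neither the kind of energy nor the level changes: each number is an electronic reaction energy at B3LYP-D3(BJ)/def2-SVP; lower means more negative or less positive, and a lower member is named only where the two differ by more than 1.0 kcal/mol; reactants and products keep their gas-phase structures, and the solvent model is applied to these in a single-point calculation; either member's reaction energy is a difference between the reactant and the product, each at its lowest located minimum: right-hand side less left-hand side.

Taken in the gas phase, the reaction energy is -43.3 kcal/mol in the (trimethylsilyl)methyl member's case and -43.9 kcal/mol in the 3-methoxyphenyl member's, 0.6 kcal/mol from each other: no lower member is named.

The reaction energies in a conductor-like polarizable continuum model of acetonitrile are -38.5 kcal/mol (the (trimethylsilyl)methyl member) and -39.6 kcal/mol (the 3-methoxyphenyl member), so that the 3-methoxyphenyl member lies 1.1 kcal/mol lower.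

Subtracting the (trimethylsilyl)methyl member's reaction energy from the 3-methoxyphenyl member's gives the energy of a formal exchange: the 3-methoxyphenyl member's reaction forwards, the (trimethylsilyl)methyl member's backwards.

The step from the gas phase to the conductor-like model of acetonitrile changes the reaction energy of the (trimethylsilyl)methyl member by +4.8 kcal/mol and that of the 3-methoxyphenyl member by +4.3 kcal/mol: the difference goes from -0.6 kcal/mol to -1.1 kcal/mol, a change of 0.5 kcal/mol.

For 123 counted pairs from 117 reactions of the class, the median sizes are 4.3 kcal/mol for the shift of a reaction energy and 0.5 kcal/mol for the change of a difference; in eight pairs out of ten the change stays at 0.9 kcal/mol or less; a lower member is named in the gas phase in 60 pairs; in the conductor-like model of acetonitrile that member stays lower in 38, gives way in none, and the call is too close in 22; this pair was itself counted for the class.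

If a further pair from the class is to be judged, the difference in the gas phase serves as the estimate in the conductor-like model of acetonitrile, to within 0.9 kcal/mol eight times out of ten; the lower member stays the lower in 38 of 60 pairs that can be ranked; for a single reaction energy the median shift is 4.3 kcal/mol: at least twice a difference's 0.5 kcal/mol; agreement between the two settings is counted; the accuracy of the continuum model is a separate matter.

The rule, applied to this pair, misses by 0.5 kcal/mol, within the 0.9 kcal/mol allowed; no ranking can be given in the gas phase; in the conductor-like model of acetonitrile the 3-methoxyphenyl member is the lower.

How often such an estimate holds was counted on some computed cases of the class; for further cases it may hold less often.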